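`Cl[C:4]1=[CH:2]C[CH:1]=[CH:9]1.O=[N+]([O-])[C:8]#[C:7]C(F)(F)F`

What does exchanging the chloro group on C4 for a methyl group do to this ring-forming step?

The bonds to make are C2-C7 and C1-C8, here in the chloro member: `Cl[C:4]1=[CH:2]C[CH:1]=[CH:9]1.O=[N+]([O-])[C:8]#[C:7]C(F)(F)F>>O=[N+]([O-])[C:8]1=[C:7](C(F)(F)F)[C@H:2]2C[C@@H:1]1[CH:9]=[C:4]2Cl`. No bond is broken outright. Among the bonds already present, C2-C4 and C9-C1 drop to single bonds, C4-C9 rises to a double bond, and the triple bond C7-C8 drops to a double bond. The methyl member carries the same labels and differs in that one group: `C[C:4]1=[CH:2]C[CH:1]=[CH:9]1.O=[N+]([O-])[C:8]#[C:7]C(F)(F)F>>C[C:4]1=[CH:9][C@@H:1]2C[C@H:2]1[C:7](C(F)(F)F)=[C:8]2[N+](=O)[O-]`.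

Now look at where the group sits. It stands on C4, an atom that gains no new bond of its own. C4 is joined directly to C2, one end of the forming C2-C7, and C9 stands between C4 and C1. C7 carries the trifluoromethyl group and C8 the nitro group, in both members alike.

That leaves three open questions. How high is the barrier with each group? Does C2-C7, the new bond beside the group, come along any differently from C1-C8? And where does each step end?

Start with the barrier. Unless something else is named, barriers are counted from the separated molecules and given in electronic energy, in the gas phase, at ωB97M-V/def2-TZVP//B3LYP-D3(BJ)/def2-SVP. In the calculation, from the methyl member to the chloro member the barrier in electronic energy above the separated molecules at ωB97M-V/def2-TZVP//B3LYP-D3(BJ)/def2-SVP in the gas phase goes up by 2.4 kcal/mol, from 1.8 kcal/mol to 4.2 kcal/mol.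

Now the transition states. In each member the reacting atoms C2, C4, C9, C1, C8 and C7 form a ring of six atoms. A word on terms: the charges are IAO charges and the bond orders are of Wiberg's kind, in the IAO basis, at B3LYP-D3(BJ)/def2-SVP. As for the position along the path, the transition state is early in both members. Set C2-C7, the bond beside the varied group, next to C1-C8, and add the charges on their four carbon atoms: the two members are about the same in the share of its change in bond order that C2-C7 has made, the share of its change in bond order that C1-C8 has made, the charge on C2, the charge on C1, the charge on C7 and the charge on C8, all at the transition state.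

Then comes the end of the path, where C2-C7 and C1-C8 stand complete in a bridged product and C4-C9 is drawn double. For this end point, the reaction energy in electronic energy between the separate, relaxed molecules of the two sides at ωB97M-V/def2-TZVP//B3LYP-D3(BJ)/def2-SVP in the gas phase for the methyl member, -60.7 kcal/mol, is lower than that for the chloro member, -58.0 kcal/mol.

The two barriers can also be read with the method that gave the geometries: the barrier in electronic energy above the separated molecules at B3LYP-D3(BJ)/def2-SVP in the gas phase for the methyl member, -3.9 kcal/mol, is lower than that for the chloro member, -1.4 kcal/mol.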